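On the ring of `C[c:7]1[cH:5][cH:6]c(=O)o[cH:8]1`, C8 sits next to the ring oxygen, C7 carries a methyl group, and C6 sits next to the lactone carbonyl. C5 lies between C6 and C7. On the alkyne `CN(C)C(=O)[C:2]#[CH:3]`, C2 carries the dimethylamide group and C3 carries a hydrogen. The whole reaction as drawn is `C[c:7]1[cH:5][cH:6]c(=O)o[cH:8]1.CN(C)C(=O)[C:2]#[CH:3]>>CN(C)C(=O)[C:2]1=[CH:3][C@H:8]2OC(=O)[C@@H:6]1[CH:5]=[C:7]2C`.

The step drawn here, read from left to right, is a Diels-Alder reaction of a 2-pyrone with an alkyne.

Two new bonds must form, C6-C2 and C8-C3. C5-C7 rises to a double bond, while C6-C5 and C7-C8 each drop to a single bond and C2-C3 drops from a triple to a double bond.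

How hard should that be? The forecaster reasoned that the ring would be a reluctant diene because of delocalization through the ring oxygen and the lactone carbonyl. The forecaster argued that the barrier should sit above that of a simple open-chain diene. The dimethylamide group was expected to lower the empty orbital of the alkyne and speed the addition. A tertiary amide would still be a weaker activator than an ester or a ketone. The lost ring stabilization was expected to cost energy at the transition state.

For the overall energy change, the forecaster reasoned that trading two pi bonds for two sigma bonds should release energy. The forecaster judged that the lost delocalization and the bridged bicyclic lactone would trim that gain.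

Now for the numbers, and for which barrier a chemist ought to quote. Energies are given in electronic energy at ωB97M-V/def2-TZVP//B3LYP-D3(BJ)/def2-SVP in the gas phase, unless something else is named, and a barrier is counted from the separated molecules. The calculation finds a 17.8 kcal/mol barrier in electronic energy above the separated molecules at ωB97M-V/def2-TZVP//B3LYP-D3(BJ)/def2-SVP in the gas phase. The blind forecast of 26.0 kcal/mol for the barrier in electronic energy above the separated molecules at ωB97M-V/def2-TZVP//B3LYP-D3(BJ)/def2-SVP in the gas phase came out 8.2 kcal/mol too high.

The same saddle point can be quoted in other kinds of energy. With zero-point energy included, it stands at an 18.5 kcal/mol barrier in electronic energy with zero-point energy above the separated molecules at ωB97M-V/def2-TZVP//B3LYP-D3(BJ)/def2-SVP in the gas phase. Enthalpy brings an 18.2 kcal/mol barrier in enthalpy above the separated molecules at ωB97M-V/def2-TZVP//B3LYP-D3(BJ)/def2-SVP in the gas phase. Next comes free energy, with a 31.3 kcal/mol barrier in free energy (harmonic, 1 atm) above the separated molecules at ωB97M-V/def2-TZVP//B3LYP-D3(BJ)/def2-SVP in the gas phase. Treating the low modes after Grimme gives a 32.3 kcal/mol barrier in free energy (low modes after Grimme, 1 atm) above the separated molecules at ωB97M-V/def2-TZVP//B3LYP-D3(BJ)/def2-SVP in the gas phase.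

The standard state of a free energy is the reference concentration at which each species is counted, on a molar scale. On that footing the harmonic treatment yields a 29.4 kcal/mol barrier in free energy (harmonic, 1 M) above the separated molecules at ωB97M-V/def2-TZVP//B3LYP-D3(BJ)/def2-SVP in the gas phase. The Grimme treatment of the low modes then yields a 30.4 kcal/mol barrier in free energy (low modes after Grimme, 1 M) above the separated molecules at ωB97M-V/def2-TZVP//B3LYP-D3(BJ)/def2-SVP in the gas phase.

The count can also start from the two molecules lying together, and that zero gives a 28.4 kcal/mol barrier in electronic energy above the complex of the two partners at ωB97M-V/def2-TZVP//B3LYP-D3(BJ)/def2-SVP in the gas phase. Counted from the complex of the two partners the barrier in electronic energy at B3LYP-D3(BJ)/def2-SVP in the gas phase is 13.4 kcal/mol higher than counted from the separated molecules. One caution: in a basis of this size each partner borrows the other's basis functions once the two are close, which lowers the complex and the transition state by a few kcal/mol against the separated molecules (basis-set superposition).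

Last comes where the step leads. The step delivers a -32.2 kcal/mol reaction energy in electronic energy between the minima at the two ends of the path at ωB97M-V/def2-TZVP//B3LYP-D3(BJ)/def2-SVP in the gas phase. The geometry method shows a -27.1 kcal/mol reaction energy in electronic energy between the minima at the two ends of the path at B3LYP-D3(BJ)/def2-SVP in the gas phase. The calculation reports a -42.7 kcal/mol reaction energy in electronic energy between the separate, relaxed molecules of the two sides at ωB97M-V/def2-TZVP//B3LYP-D3(BJ)/def2-SVP in the gas phase. The blind forecast of -22.0 kcal/mol for the reaction energy in electronic energy between the separate, relaxed molecules of the two sides at ωB97M-V/def2-TZVP//B3LYP-D3(BJ)/def2-SVP in the gas phase came out 20.7 kcal/mol too high.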